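`COC(=O)[CH:6]=[N+:5]=[N-:7].CS[CH:3]=[CH2:8]`

Student: How much does the barrier of this cycloaddition move when I change the level of theory?

Tutor: Start with the bonds. C6-C3 forms and N7-C8 forms; these are the two new bonds, and nothing as drawn breaks. The reactants are `COC(=O)[CH:6]=[N+:5]=[N-:7]`, which carries a methyl ester group on C6, and `CS[CH:3]=[CH2:8]`, which carries a methylthio group on C3. C6 is joined to N5 and N5 to N7. C3 is joined to C8. Once C6 is tied to C3 and N7 to C8, a ring closes, and the product is `COC(=O)[C@@H:6]1[N:5]=[N:7][CH2:8][C@@H:3]1SC`. In the drawn structures C6-N5 drops to a single bond and C3-C8 drops to a single bond as well, while N5 and N7 stay doubly bonded inside the new ring. At the saddle point the reacting atoms C6, N5, N7, C8 and C3 form a ring of five atoms, with the ester carbonyl group turned s-trans to the C6-N5 bond.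

The saddle point and the minima on both sides were optimised at B3LYP-D3(BJ)/def2-SVP in the gas phase. Every other level here is a single point on those geometries. That leaves three things open. How high is the barrier at the geometry's own level? What do the other two levels give for the same saddle point? And by how much does each of them move the number?

One convention comes before any energy: energies are given in electronic energy at B3LYP-D3(BJ)/def2-SVP in the gas phase, unless something else is named, and a barrier is counted from the separated molecules.

Now the barriers, keeping the name of the level attached to each value: with the saddle point and the minima on both sides kept as optimised at B3LYP-D3(BJ)/def2-SVP, the barrier in electronic energy above the separated molecules in the gas phase comes to 14.2 kcal/mol at B3LYP-D3(BJ)/def2-SVP, 18.4 kcal/mol at B3LYP-D3(BJ)/def2-TZVP and 17.1 kcal/mol at PBE0-D3(BJ)/def2-TZVP.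

The reaction energies go through the same order of levels. For the geometry's own level the calculation finds a reaction energy in electronic energy between the separate, relaxed molecules of the two sides at B3LYP-D3(BJ)/def2-SVP in the gas phase that comes to -26.9 kcal/mol. Next comes a reaction energy in electronic energy between the separate, relaxed molecules of the two sides at B3LYP-D3(BJ)/def2-TZVP//B3LYP-D3(BJ)/def2-SVP in the gas phase that comes to -20.8 kcal/mol. The third entry is a reaction energy in electronic energy between the separate, relaxed molecules of the two sides at PBE0-D3(BJ)/def2-TZVP//B3LYP-D3(BJ)/def2-SVP in the gas phase that comes to -30.4 kcal/mol.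

What remains is your actual question, the shift of the barrier against the geometry's own level. Going from B3LYP-D3(BJ)/def2-SVP to B3LYP-D3(BJ)/def2-TZVP//B3LYP-D3(BJ)/def2-SVP, in electronic energy in the gas phase, raises the barrier, counted from the separated molecules, by 4.2 kcal/mol. Going from B3LYP-D3(BJ)/def2-SVP to PBE0-D3(BJ)/def2-TZVP//B3LYP-D3(BJ)/def2-SVP, in electronic energy in the gas phase, raises the barrier, counted from the separated molecules, by 2.9 kcal/mol.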